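`C/[N:2]=[C:7](\c1ccc(C2CC2)cc1)[N:1]=[N+:6]=[N-:3]`

One bond has to be made in this step, N2-N3, and as drawn none has to be broken. The whole change, with labels on the reacting atoms, is `C/[N:2]=[C:7](\c1ccc(C2CC2)cc1)[N:1]=[N+:6]=[N-:3]>>C[n:2]1[c:7](-c2ccc(C3CC3)cc2)[n:1][n:6][n:3]1`.

The reactant, `C/[N:2]=[C:7](/[N:1]=[N+:6]=[N-:3])c1ccc(C2CC2)cc1`, is a single open-chain molecule, and both reacting ends belong to it. Its central carbon, C7, carries three things: a double bond to the imine nitrogen N2, an azide attached through N1, and an aryl group. The azide is a row of three nitrogen atoms, N1, N6 and N3, with N3 at the free end. As drawn, N6 bears a formal positive charge and N3 a formal negative charge. N2 carries a methyl group, which makes it the atom next to the methyl carbon as well as the partner of N3 in the new bond. The aryl group on C7 is a benzene ring with a cyclopropyl group in the para position.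

In the step, the chain running from N2 through C7 and N1 and N6 to N3 closes on itself as N2-N3 forms. In the same step N2-C7 and N1-N6 drop to single bonds and C7-N1 rises to a double bond.

The product, `Cn1nnnc1-c1ccc(C2CC2)cc1`, is a tetrazole, with the labels `C[n:2]1[c:7](-c2ccc(C3CC3)cc2)[n:1][n:6][n:3]1`. Its new five-membered ring consists of four nitrogen atoms and one carbon atom, and the drawn molecule carries no formal charges. In that ring, N2 stands between C7 and N3 and still bears the methyl group. C7 stands between N2 and N1 and still bears the aryl group, with the cyclopropyl group at the para position of the benzene ring.

For this reaction's class there is a card, counted over 32 reactions that we computed ourselves; as drawn, each is an azide-tetrazole ring closure, and each has a path that joins its two ends; all of them start from an N-methylbenzimidoyl azide with a group in the para position. The level is ωB97M-V/def2-TZVP//B3LYP-D3(BJ)/def2-SVP in the gas phase, the energies are electronic, and a barrier counts from the minimum at the reactant end of the path. From 13.7 kcal/mol to 13.9 kcal/mol run the middle eight tenths of the card's barriers; the median of all is 13.8 kcal/mol. Tried on its own members, each left out in turn, the median of the others misses the calculated barrier by 0.1 kcal/mol on the mean; 100% of these estimates lie within two kcal/mol. Made without this reaction, the estimate is 13.8 kcal/mol. Computed for this reaction itself, the barrier is 13.7 kcal/mol. Among the card's barriers this one lies at the lower edge of the span that holds eight of ten. The estimate is 0.1 kcal/mol too high; this miss is about as large as the card's mean error, 0.1 kcal/mol. At the saddle point, N2-N3: between 2.19 Å and 2.20 Å in eight of ten of the card's reactions, 2.20 Å by the card's estimate, 2.20 Å in the calculation. As judged by how far its bonds have changed, the saddle point is early.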